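`C[C:6]1=[C:9](N)[N:1](O)[NH:8][NH:7]1`

The bonds come before anything else. N1-N8 breaks. That is the only bond that is lost, and no new bond forms. I start from `C[C:6]1=[C:9](N)[N:1](O)[NH:8][NH:7]1`, a ring of five atoms. N1 bears the hydroxy group, C9 the amino group, C6 the methyl group. The product is `C/[C:6]([C:9](=[NH2+])[N-:1]O)=[NH+:7]/[NH-:8]`, an open chain. As drawn, N1-C9 stays single and so does N8-N7, so I give them no word of change. C9-C6 drops to a single bond, while C6-N7 and the bond from C9 to the amino nitrogen rise to double bonds. The drawing places formal charges on N1, N7, N8 and the nitrogen of the former amino group.

What is open? How high is the barrier for opening the ring? How long does a population of these molecules last at a given temperature?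

I need a convention now: energies are given in free energy (low modes after Grimme, 1 M) at ωB97M-V/def2-TZVP//B3LYP-D3(BJ)/def2-SVP in the gas phase, unless something else is named, and a barrier is counted from the minimum at the reactant end of the path. For the ring opening the calculation finds a barrier in free energy (low modes after Grimme, 1 M) above the minimum at the reactant end of the path at ωB97M-V/def2-TZVP//B3LYP-D3(BJ)/def2-SVP in the gas phase that comes to 25.2 kcal/mol.

Now I translate this into time. A rate constant here is what transition state theory gives for such a barrier at one temperature, for the gas phase. A half-life is the time after which half of the starting molecules are left at that rate constant.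

I take the temperatures one by one. The coolest one has an Eyring rate constant of 2.1 x 10^-6 s-1 at 298.15 K (25 °C), from the free energy (low modes after Grimme, 1 M) barrier carried to that temperature. That yields a half-life of 3.9 d at 298.15 K (25 °C), from the free energy (low modes after Grimme, 1 M) barrier carried to that temperature. Such a time is measured in days. Next I get an Eyring rate constant of 1.8 x 10^-3 s-1 at 353 K (80 °C), from the free energy (low modes after Grimme, 1 M) barrier carried to that temperature and with it a half-life of 6.4 min at 353 K (80 °C), from the free energy (low modes after Grimme, 1 M) barrier carried to that temperature. That is a matter of minutes. In between lies a temperature of 60 °C at which the half-life comes to one hour. How sure is any of this? None of these times is sharper than the barrier behind it, and a barrier at this level may be off by 3 to 5 kcal/mol, which at room temperature is a factor of about 160 to 4,600 in rate. With that caution in mind, the hottest entry has an Eyring rate constant of 7.8 x 10^-2 s-1 at 393 K (120 °C), from the free energy (low modes after Grimme, 1 M) barrier carried to that temperature, which yields a half-life of 8.9 s at 393 K (120 °C), from the free energy (low modes after Grimme, 1 M) barrier carried to that temperature.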